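What barrier and what reaction energy does each level of theory assign to the step `FC(F)(F)[C:3]([CH:6]=[CH2:7])=[CH2:8].FC[CH:2]=[O:1]>>FC[C@@H:2]1[CH2:8][C:3](C(F)(F)F)=[CH:6][CH2:7][O:1]1`, on structures optimised at a single level?

Two bonds have to be made, C8-C2 and C7-O1, and no bond is broken outright. C2-O1 drops to a single bond, C8-C3 drops to a single bond and C6-C7 drops to a single bond, while C3-C6 rises to a double bond. C8 and C7 are the two methylene ends of the diene, and C3 carries the trifluoromethyl group. C2 is the carbonyl carbon, and it carries the fluoromethyl group. The new ring, made up of O1, C2, C8, C3, C6 and C7, has six atoms. The step drawn here, read from left to right, is a hetero-Diels-Alder reaction of a diene with a heterodienophile.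

The saddle point and the minima on both sides were optimised at B3LYP-D3(BJ)/def2-SVP in gas phase. At the saddle point the reacting atoms form a ring of six atoms, and its shape is endo. Every other level named below is a single point on those structures.

Two questions are open. How high is the barrier at the level of the optimisation, and what does each single point make of the same structures? Unless something else is named, an energy here is an electronic energy at B3LYP-D3(BJ)/def2-SVP in the gas phase and a barrier is counted from the separated molecules. The optimised saddle point carries a barrier of 15.1 kcal/mol at B3LYP-D3(BJ)/def2-SVP in the gas phase, in electronic energy, above the separated molecules. Among the single points, the calculation assigns a barrier of 22.0 kcal/mol at B3LYP/6-31G(d)//B3LYP-D3(BJ)/def2-SVP in the gas phase, in electronic energy, above the separated molecules. Next in line, with the basis set changed, stands a barrier of 22.6 kcal/mol at B3LYP/def2-SVP//B3LYP-D3(BJ)/def2-SVP in the gas phase, in electronic energy, above the separated molecules. The remaining single point yields a barrier of 22.2 kcal/mol at ωB97M-V/def2-TZVP//B3LYP-D3(BJ)/def2-SVP in the gas phase, in electronic energy, above the separated molecules.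

And what separates the two sides of the step? The optimisation's own level assigns a reaction energy of -33.5 kcal/mol at B3LYP-D3(BJ)/def2-SVP in the gas phase, in electronic energy, between the separate, relaxed molecules of the two sides. The first single point assigns a reaction energy of -27.9 kcal/mol at B3LYP/6-31G(d)//B3LYP-D3(BJ)/def2-SVP in the gas phase, in electronic energy, between the separate, relaxed molecules of the two sides. Next comes a reaction energy of -28.4 kcal/mol at B3LYP/def2-SVP//B3LYP-D3(BJ)/def2-SVP in the gas phase, in electronic energy, between the separate, relaxed molecules of the two sides. The remaining single point yields a reaction energy of -33.0 kcal/mol at ωB97M-V/def2-TZVP//B3LYP-D3(BJ)/def2-SVP in the gas phase, in electronic energy, between the separate, relaxed molecules of the two sides.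

How far does each single point stand from the barrier of the optimisation? Taking the levels in the same order, set against B3LYP-D3(BJ)/def2-SVP, B3LYP/6-31G(d)//B3LYP-D3(BJ)/def2-SVP raises the barrier, counted from the separated molecules, by 6.9 kcal/mol; both barriers are in electronic energy in the gas phase. For the next one, set against B3LYP-D3(BJ)/def2-SVP, B3LYP/def2-SVP//B3LYP-D3(BJ)/def2-SVP raises the barrier, counted from the separated molecules, by 7.5 kcal/mol; both barriers are in electronic energy in the gas phase. Lastly, set against B3LYP-D3(BJ)/def2-SVP, ωB97M-V/def2-TZVP//B3LYP-D3(BJ)/def2-SVP raises the barrier, counted from the separated molecules, by 7.1 kcal/mol; both barriers are in electronic energy in the gas phase.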